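Exam question: for the step `CC(=O)[C:1]#[N+:9][S-:2].C[C:7](C)=[N:5]C1CC1>>CC(=O)[C:1]1=[N:9][S:2][C:7](C)(C)[N:5]1C1CC1`, which bonds change, what does the transition state look like, and how high is the barrier?

C1 carries an acetyl group and is triply bonded to N9, which holds the formal positive charge. N9 also bears S2, which holds the formal negative charge. In the other molecule, C7 carries two methyl groups and is doubly bonded to N5, and N5 carries a cyclopropyl group. The step drawn here, read from left to right, is a 1,3-dipolar cycloaddition of a nitrile sulfide to an imine. Partner A is `CC(=O)[C:1]#[N+:9][S-:2]`, which bears C1, S2 and N9, and partner B is `C[C:7](C)=[N:5]C1CC1`, which bears N5 and C7.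

The product `CC(=O)[C:1]1=[N:9][S:2][C:7](C)(C)[N:5]1C1CC1` holds a five-membered ring. The new ring bonds are C1-N5 and S2-C7. N5-C7 drops to a single bond, and C1-N9 is drawn triple on the left and double on the right. The acetyl group stays on C1, and the two methyl groups stay on C7.

Two things are open: how far each new bond has come at the transition state, and how the partners share the work. By bond order is meant the Wiberg bond order in the IAO basis, by charge the IAO charge, at B3LYP-D3(BJ)/def2-SVP.

The calculation places C1-N5 at 1.98 Å and S2-C7 at 3.23 Å at the transition state. The path ends with C1-N5 measuring 1.39 Å at the product end of the path and S2-C7 measuring 1.88 Å. Which new bond has come further? The bond order of C1-N5 at the transition state, 0.36, is larger than that of S2-C7, 0.08. In terms of progress, C1-N5 has made 31% of its change in bond order at the transition state, and S2-C7 has made 8% of its change in bond order. C1-N5 is further along than S2-C7 at the transition state, with a synchronicity of 0.40 at the transition state. And the two multiple bonds? They carry a bond order of 2.09 for C1-N9 at the transition state and a bond order of 1.72 for N5-C7. Where on the path does this point lie? On average the two forming bonds stand at 20% of their change in bond order, and this is an early transition state.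

Which partner gives electrons? Partner B has given up 0.23 e of charge at the transition state, and partner A has taken up 0.23 e of charge at the transition state.

Now the energies: unless something else is named, barriers are counted from the separated molecules and given in electronic energy, in the gas phase, at ωB97M-V/def2-TZVP//B3LYP-D3(BJ)/def2-SVP. What does it cost to bend each partner into shape? The electronic distortion energy of partner A at B3LYP-D3(BJ)/def2-SVP in the gas phase, 13.2 kcal/mol, is larger than that of partner B, 3.7 kcal/mol. Once bent, the partners meet with an electronic interaction energy of -19.5 kcal/mol between the two distorted partners at the transition state at B3LYP-D3(BJ)/def2-SVP in the gas phase.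

How high is the step? The climb comes out as a barrier of 0.9 kcal/mol above the separated molecules, in electronic energy at ωB97M-V/def2-TZVP//B3LYP-D3(BJ)/def2-SVP in the gas phase. The same saddle point stands at a barrier of 10.5 kcal/mol above the complex of the two partners, in electronic energy at ωB97M-V/def2-TZVP//B3LYP-D3(BJ)/def2-SVP in the gas phase.

Where does the step end? The ring product lies at a reaction energy of -50.7 kcal/mol between the separate, relaxed molecules of the two sides, in electronic energy at ωB97M-V/def2-TZVP//B3LYP-D3(BJ)/def2-SVP in the gas phase.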